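Bonds to make and break in `C/[N+:9]([CH2-:1])=[CH:6]/[C:4](C)=O.CC[C:3]#[C:5]C>>CC[C:3]1=[C:5](C)[CH2:1][N:9](C)[C@H:6]1[C:4](C)=O`: C6-C3 and C1-C5 form, and no bond is drawn as breaking outright. C3-C5 drops from a triple to a double bond, and C6-N9 from a double to a single bond. The step drawn here, read from left to right, is a 1,3-dipolar cycloaddition of an azomethine ylide to an alkyne.

Reading the partners off the drawing: in `[CH2-:1]/[N+:9](C)=[CH:6]\[C:4](C)=O`, C1 is the methylene end with the formal negative charge, N9 has the formal positive charge and a methyl group, and C6 holds the acetyl group through C4. In `C[C:5]#[C:3]CC`, C3 has the ethyl group and C5 the methyl group. The new bonds therefore join the acetyl-bearing C6 to the ethyl-bearing C3, and the methylene C1 to the methyl-bearing C5. The product `CC[C:3]1=[C:5](C)[CH2:1][N:9](C)[C@H:6]1[C:4](C)=O` is a five-membered ring, running C3, C5, C1, N9, C6 and back to C3.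

The saddle point, which has the acetyl carbonyl group s-cis to the reacting C6-N9 double bond, and the minima on both sides were optimised at B3LYP-D3(BJ)/def2-SVP in gas phase. Every other level below is a single point on those geometries. Open questions for these notes: how high is the barrier to joining C6 to C3 and C1 to C5, and what does each of the other levels do to that number? And what happens to the reaction energy from level to level?

A note to self on conventions: what follows is electronic energy at B3LYP-D3(BJ)/def2-SVP in the gas phase, with each barrier counted from the separated molecules, wherever nothing else is named.

I want the shifts down ahead of the barriers. There are three single-point levels to go through: the two sharing a basis set, then the one with the other functional. Starting with the pair, set against B3LYP-D3(BJ)/def2-SVP, B3LYP/6-31G(d)//B3LYP-D3(BJ)/def2-SVP raises the barrier, counted from the separated molecules, by 8.6 kcal/mol; both barriers are in electronic energy in the gas phase. For the other member of the pair, set against B3LYP-D3(BJ)/def2-SVP, B3LYP-D3(BJ)/6-31G(d)//B3LYP-D3(BJ)/def2-SVP lowers the barrier, counted from the separated molecules, by 1.3 kcal/mol; both barriers are in electronic energy in the gas phase. And for the remaining level, set against B3LYP-D3(BJ)/def2-SVP, PBE0-D3(BJ)/def2-TZVP//B3LYP-D3(BJ)/def2-SVP raises the barrier, counted from the separated molecules, by 1.6 kcal/mol; both barriers are in electronic energy in the gas phase.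

As for the barriers themselves, the barrier in electronic energy above the separated molecules in the gas phase, always with the saddle point and the minima on both sides as optimised at B3LYP-D3(BJ)/def2-SVP, comes to 5.7 kcal/mol at B3LYP-D3(BJ)/def2-SVP, 14.3 kcal/mol at B3LYP/6-31G(d), 4.4 kcal/mol at B3LYP-D3(BJ)/6-31G(d) and 7.3 kcal/mol at PBE0-D3(BJ)/def2-TZVP.

Now the whole step. Two molecules go in and one comes out, so the comparison runs from the separate partners to the finished ring. The step comes out with a reaction energy of -67.4 kcal/mol between the separate, relaxed molecules of the two sides, in electronic energy at B3LYP-D3(BJ)/def2-SVP in the gas phase. The next entry in my notes is a reaction energy of -59.1 kcal/mol between the separate, relaxed molecules of the two sides, in electronic energy at B3LYP/6-31G(d)//B3LYP-D3(BJ)/def2-SVP in the gas phase. Then comes a reaction energy of -69.3 kcal/mol between the separate, relaxed molecules of the two sides, in electronic energy at B3LYP-D3(BJ)/6-31G(d)//B3LYP-D3(BJ)/def2-SVP in the gas phase. The last entry is a reaction energy of -70.3 kcal/mol between the separate, relaxed molecules of the two sides, in electronic energy at PBE0-D3(BJ)/def2-TZVP//B3LYP-D3(BJ)/def2-SVP in the gas phase.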